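Question: how high is the barrier of the step `CCOc1ccc[n:2]c1.COC(=O)[CH2:7][Cl:3]>>CCOc1ccc[n+:2]([CH2:7]C(=O)OC)c1.[Cl-:3]`, and what does that number depend on?

The first molecule is a six-membered ring with one nitrogen. N2 is that nitrogen, and it carries no substituent. An ethoxy group stands on a ring carbon, with a single ring carbon between it and N2. The second molecule is an ester. C7 is a methylene carbon bonded to Cl3 and to the carbonyl carbon of the ester group. In this step N2-C7 forms and C7-Cl3 breaks, which leaves a positive charge on N2 and a chloride ion. The step drawn here, read from left to right, is a Menshutkin-type alkylation of an azine at nitrogen by an alkyl halide.

From these structures the forecaster expected N2 to attack C7 from the side opposite Cl3. The ethoxy group should raise the nucleophilicity of N2 only modestly. The ester group should make C7 more electrophilic, and it should also help to stabilise the transition state. The forecaster judged chloride an acceptable leaving group. For the reaction energy, the forecaster reasoned that making a cation and an anion from neutral partners would be costly. It reasoned that the polar medium would recover most of this cost. The forecaster expected a negative reaction energy.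

Numbers need a convention first: unless something else is named, an energy here is an electronic energy at ωB97M-V/def2-TZVP on geometries from B3LYP-D3(BJ)/ma-def2-SVP (with p functions on hydrogen) in a conductor-like polarizable continuum model of acetonitrile, and a barrier is counted from the separated molecules; the geometries were optimised in that medium too. On this footing the step has a barrier of 17.1 kcal/mol in electronic energy above the separated molecules at ωB97M-V/def2-TZVP//B3LYP-D3(BJ)/ma-def2-SVP (with p functions on hydrogen) in a conductor-like polarizable continuum model of acetonitrile. The blind forecast of 21.0 kcal/mol for the barrier in electronic energy above the separated molecules at ωB97M-V/def2-TZVP//B3LYP-D3(BJ)/ma-def2-SVP (with p functions on hydrogen) in a conductor-like polarizable continuum model of acetonitrile came out 3.9 kcal/mol too high.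

That answer depends first on the kind of energy. Zero-point energy comes next, with a barrier of 17.8 kcal/mol in electronic energy with zero-point energy above the separated molecules at ωB97M-V/def2-TZVP//B3LYP-D3(BJ)/ma-def2-SVP (with p functions on hydrogen) in a conductor-like polarizable continuum model of acetonitrile. Enthalpy gives a barrier of 18.0 kcal/mol in enthalpy above the separated molecules at ωB97M-V/def2-TZVP//B3LYP-D3(BJ)/ma-def2-SVP (with p functions on hydrogen) in a conductor-like polarizable continuum model of acetonitrile.

The next quantity is the one that enters the rate of a step: the reversible work, at a given temperature and pressure, of carrying the starting molecules up to the saddle point. The calculation reaches a barrier of 29.2 kcal/mol in free energy (harmonic, 1 atm) above the separated molecules at ωB97M-V/def2-TZVP//B3LYP-D3(BJ)/ma-def2-SVP (with p functions on hydrogen) in a conductor-like polarizable continuum model of acetonitrile. The treatment of the low modes is a further choice, and it gives a barrier of 30.8 kcal/mol in free energy (low modes after Grimme, 1 atm) above the separated molecules at ωB97M-V/def2-TZVP//B3LYP-D3(BJ)/ma-def2-SVP (with p functions on hydrogen) in a conductor-like polarizable continuum model of acetonitrile. The standard state is the remaining choice, and it gives a barrier of 27.3 kcal/mol in free energy (harmonic, 1 M) above the separated molecules at ωB97M-V/def2-TZVP//B3LYP-D3(BJ)/ma-def2-SVP (with p functions on hydrogen) in a conductor-like polarizable continuum model of acetonitrile as well as a barrier of 28.9 kcal/mol in free energy (low modes after Grimme, 1 M) above the separated molecules at ωB97M-V/def2-TZVP//B3LYP-D3(BJ)/ma-def2-SVP (with p functions on hydrogen) in a conductor-like polarizable continuum model of acetonitrile.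

The answer depends next on the starting point of the count. So far every number has started from the separated molecules. The two partners also form a complex at the reactant end of the path, and that minimum is a starting point of its own. The same saddle point has a barrier of 19.3 kcal/mol in electronic energy above the complex of the two partners at ωB97M-V/def2-TZVP//B3LYP-D3(BJ)/ma-def2-SVP (with p functions on hydrogen) in a conductor-like polarizable continuum model of acetonitrile. Free energy from the same zero gives a barrier of 20.7 kcal/mol in free energy (harmonic, 1 M) above the complex of the two partners at ωB97M-V/def2-TZVP//B3LYP-D3(BJ)/ma-def2-SVP (with p functions on hydrogen) in a conductor-like polarizable continuum model of acetonitrile. With the low modes after Grimme, the step has a barrier of 19.8 kcal/mol in free energy (low modes after Grimme, 1 M) above the complex of the two partners at ωB97M-V/def2-TZVP//B3LYP-D3(BJ)/ma-def2-SVP (with p functions on hydrogen) in a conductor-like polarizable continuum model of acetonitrile.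

How far apart do the two zeros lie? Counted from the complex of the two partners the barrier in electronic energy at B3LYP-D3(BJ)/ma-def2-SVP (with p functions on hydrogen) in a conductor-like polarizable continuum model of acetonitrile is 3.1 kcal/mol higher than counted from the separated molecules. Keep basis-set superposition in mind: with a double-zeta basis, partners that sit close use each other's basis functions, so the complex and the saddle point both come out a few kcal/mol too low relative to the separated molecules.

The remaining question is where the step leads. The two sides show a reaction energy of -10.2 kcal/mol in electronic energy between the separate, relaxed molecules of the two sides at ωB97M-V/def2-TZVP//B3LYP-D3(BJ)/ma-def2-SVP (with p functions on hydrogen) in a conductor-like polarizable continuum model of acetonitrile. The blind forecast of -6.0 kcal/mol for the reaction energy in electronic energy between the separate, relaxed molecules of the two sides at ωB97M-V/def2-TZVP//B3LYP-D3(BJ)/ma-def2-SVP (with p functions on hydrogen) in a conductor-like polarizable continuum model of acetonitrile came out 4.2 kcal/mol too high. The path shows a reaction energy of -14.5 kcal/mol in electronic energy between the minima at the two ends of the path at ωB97M-V/def2-TZVP//B3LYP-D3(BJ)/ma-def2-SVP (with p functions on hydrogen) in a conductor-like polarizable continuum model of acetonitrile. The geometry level shows a reaction energy of -23.3 kcal/mol in electronic energy between the minima at the two ends of the path at B3LYP-D3(BJ)/ma-def2-SVP (with p functions on hydrogen) in a conductor-like polarizable continuum model of acetonitrile.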